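Two bonds have to be made in `[CH:8]#[N+:2][O-:4].C[N:3]=[CH2:1]>>C[N:3]1[CH:8]=[N:2][O:4][CH2:1]1`: C8-N3 and O4-C1, while C8-N2 drops from a triple to a double bond and N3-C1 drops to a single bond, both atom pairs staying bonded. The step drawn here, read from left to right, is a 1,3-dipolar cycloaddition of a nitrile oxide to an imine. The nitrile oxide `[CH:8]#[N+:2][O-:4]` is a chain of three heavy atoms, C8, N2 and O4. C8 carries one hydrogen and the triple bond to N2; N2 carries the formal positive charge, and O4, joined to N2 by a single bond, carries the formal negative charge. The two ends of this chain, C8 and O4, are the atoms that take up the new bonds. The imine `[CH2:1]=[N:3]C` has two atoms in its double bond: N3, which bears a methyl group, and C1, a methylene end with two hydrogens. Beyond the hydrogen on C8 and the methyl group on N3, the reacting atoms carry no substituent. The pairing as drawn joins the carbon end of the nitrile oxide to the nitrogen of the imine, and the oxygen end to the methylene carbon. At the saddle point the reacting atoms form a ring of five atoms: C8, N3, C1, O4 and N2. What is new in the product `C[N:3]1[CH:8]=[N:2][O:4][CH2:1]1` is a five-membered ring that holds one oxygen and two nitrogens and carries no formal charge. C8 now bears N3 beside its hydrogen, and C1 now bears O4 beside N3 and its two hydrogens. Both barriers are electronic energies in the gas phase, counted from the separated molecules, on geometries from B3LYP-D3(BJ)/def2-SVP. Between B3LYP-D3(BJ)/def2-SVP and ωB97M-V/def2-TZVP this step's barrier moves by +4.0 kcal/mol: from 9.5 kcal/mol to 13.5 kcal/mol. The class's own record, 57 steps computed alike: a median move of +4.3 kcal/mol, eight of ten from +3.4 kcal/mol to +5.4 kcal/mol: this step lies inside that span. The barrier at B3LYP-D3(BJ)/def2-SVP with the class's median added came within 1.1 kcal/mol of the barrier at ωB97M-V/def2-TZVP in eight of ten or more of these steps: allow for as much on a next step of the class. For this step too the sum came within the allowance: 13.8 kcal/mol, 0.3 kcal/mol from its barrier at ωB97M-V/def2-TZVP; with nothing added the two barriers lie 4.0 kcal/mol apart; this step is one of the 57 steps counted.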